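`CC(C)(C)/[CH:5]=[CH:8]/[CH:2]=[CH2:3].FC[CH:4]=[O:1]`

Notes to self on this step. The diene runs C5, C8, C2, C3: C5 carries a tert-butyl group and C3 is a bare methylene end. The partner is an aldehyde whose carbon C4 carries a fluoromethyl group and is double-bonded to O1. As drawn: `CC(C)(C)/[CH:5]=[CH:8]/[CH:2]=[CH2:3].FC[CH:4]=[O:1]>>CC(C)(C)[C@@H:5]1[CH:8]=[CH:2][CH2:3][O:1][C@H:4]1CF`.

The step drawn here, read from left to right, is a hetero-Diels-Alder reaction of a diene with a heterodienophile.

The new bonds are C5-C4 and C3-O1. C8-C2 rises to a double bond. C5-C8, C2-C3 and C4-O1 each drop to a single bond. The drawn product has a six-membered ring.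

The forecaster reasoned that carbonyl partners were sluggish without a Lewis acid. It reasoned that the tert-butyl group at the carbon-carbon end should add a little to the barrier of the parent system. The forecaster reasoned that the step traded two pi bonds for two sigma bonds and a ring. It expected the strong carbonyl pi bond to give less energy back than in an all-carbon analogue. The product should still lie below the separated molecules.

From here on, energies are given in electronic energy at ωB97M-V/def2-TZVP//B3LYP-D3(BJ)/def2-SVP in the gas phase and a barrier is counted from the separated molecules, unless something else is named. This step's numbers are for its exo transition state. The calculation places the saddle point at a barrier of 30.2 kcal/mol above the separated molecules, in electronic energy at ωB97M-V/def2-TZVP//B3LYP-D3(BJ)/def2-SVP in the gas phase. The blind forecast of 28.0 kcal/mol for the barrier in electronic energy above the separated molecules at ωB97M-V/def2-TZVP//B3LYP-D3(BJ)/def2-SVP in the gas phase came out 2.2 kcal/mol too low.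

Now the same saddle point in other kinds of energy. Zero-point energy comes first, as a barrier of 32.9 kcal/mol above the separated molecules, in electronic energy with zero-point energy at ωB97M-V/def2-TZVP//B3LYP-D3(BJ)/def2-SVP in the gas phase. Enthalpy comes next, as a barrier of 31.6 kcal/mol above the separated molecules, in enthalpy at ωB97M-V/def2-TZVP//B3LYP-D3(BJ)/def2-SVP in the gas phase.

The free energy of activation is the gap in Gibbs free energy between the saddle point and the separated molecules, the quantity that a rate constant depends on.

The plain harmonic treatment gives a barrier of 46.7 kcal/mol above the separated molecules, in free energy (harmonic, 1 atm) at ωB97M-V/def2-TZVP//B3LYP-D3(BJ)/def2-SVP in the gas phase. The standard state comes in with a barrier of 44.8 kcal/mol above the separated molecules, in free energy (harmonic, 1 M) at ωB97M-V/def2-TZVP//B3LYP-D3(BJ)/def2-SVP in the gas phase. The low modes come in with a barrier of 47.0 kcal/mol above the separated molecules, in free energy (low modes after Grimme, 1 atm) at ωB97M-V/def2-TZVP//B3LYP-D3(BJ)/def2-SVP in the gas phase. Both changes at once leave a barrier of 45.1 kcal/mol above the separated molecules, in free energy (low modes after Grimme, 1 M) at ωB97M-V/def2-TZVP//B3LYP-D3(BJ)/def2-SVP in the gas phase.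

Next, other levels on unchanged geometries. Keeping the structures of the saddle point and of the minima on both sides as B3LYP-D3(BJ)/def2-SVP gave them, the barrier in electronic energy above the separated molecules in the gas phase is 22.2 kcal/mol at B3LYP-D3(BJ)/def2-SVP, 31.1 kcal/mol at B3LYP/6-31G(d), 26.6 kcal/mol at ωB97X-D/def2-SVP and 30.2 kcal/mol at ωB97M-V/def2-TZVP. Level by level, set against B3LYP-D3(BJ)/def2-SVP, B3LYP/6-31G(d)//B3LYP-D3(BJ)/def2-SVP raises the barrier, counted from the separated molecules, by 8.9 kcal/mol; both barriers are in electronic energy in the gas phase. Likewise, set against B3LYP-D3(BJ)/def2-SVP, ωB97X-D/def2-SVP//B3LYP-D3(BJ)/def2-SVP raises the barrier, counted from the separated molecules, by 4.4 kcal/mol; both barriers are in electronic energy in the gas phase.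

Continuum solvent models come last. First, at B3LYP-D3(BJ)/def2-SVP, in electronic energy, a conductor-like polarizable continuum model of acetonitrile in place of the gas phase raises the barrier, counted from the separated molecules, by 1.6 kcal/mol. Then, at B3LYP-D3(BJ)/def2-SVP, in electronic energy, the SMD (solvation model based on density) continuum model of acetonitrile in place of the gas phase raises the barrier, counted from the separated molecules, by 1.7 kcal/mol. Next, at B3LYP-D3(BJ)/def2-SVP, in electronic energy, a conductor-like polarizable continuum model of toluene in place of the gas phase moves the barrier, counted from the separated molecules, by 0.9 kcal/mol: the two values count as about the same. Finally, at B3LYP-D3(BJ)/def2-SVP, in electronic energy, the SMD (solvation model based on density) continuum model of toluene in place of the gas phase raises the barrier, counted from the separated molecules, by 1.5 kcal/mol.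

Now where the step leads. The path has a reaction energy of -19.6 kcal/mol between the minima at the two ends of the path, in electronic energy at B3LYP-D3(BJ)/def2-SVP in the gas phase. The step shows a reaction energy of -21.0 kcal/mol between the minima at the two ends of the path, in electronic energy at ωB97M-V/def2-TZVP//B3LYP-D3(BJ)/def2-SVP in the gas phase. The step closes on a reaction energy of -26.2 kcal/mol between the separate, relaxed molecules of the two sides, in electronic energy at ωB97M-V/def2-TZVP//B3LYP-D3(BJ)/def2-SVP in the gas phase. The blind forecast of -21.0 kcal/mol for the reaction energy in electronic energy between the separate, relaxed molecules of the two sides at ωB97M-V/def2-TZVP//B3LYP-D3(BJ)/def2-SVP in the gas phase came out 5.2 kcal/mol too high.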